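Which groups sit on the reacting atoms of the reactant `FC(F)(F)O/[CH:9]=[CH:1]/[O:6][CH2:4][CH:7]=[CH2:5]`? The trifluoromethoxy group is attached to C9 through its oxygen, and C9 is double-bonded to C1. C1 carries O6, and O6 links it to the methylene carbon C4. C4 is joined to C7, and C7 is double-bonded to the methylene end C5. Apart from the trifluoromethoxy group, the reacting chain carries hydrogens alone.

Which bonds have to change on the way to the product `[CH2:4]=[CH:7][CH2:5][C@H:9]([CH:1]=[O:6])OC(F)(F)F`? C9-C5 forms and O6-C4 breaks. C1-O6 rises to a double bond, and C4-C7 rises to a double bond. C9-C1 drops to a single bond, and C7-C5 drops to a single bond. In the product, C9 carries the trifluoromethoxy group, the aldehyde carbon C1 and the allyl chain through C5. Written with labels, the step is `FC(F)(F)O/[CH:9]=[CH:1]/[O:6][CH2:4][CH:7]=[CH2:5]>>FC(F)(F)O[C@H:9]([CH2:5][CH:7]=[CH2:4])[CH:1]=[O:6]`.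

Where, then, is the fork? The bonds give none: both paths start from this reactant, change these same bonds and reach the same product. The fork lies in the shape: at the transition state the reacting atoms form a ring of six atoms, a boat on one path and a chair on the other.

What would one expect from the structures alone? The forecaster reasoned that the chair would keep the two partial bonds staggered. It reasoned that the boat would force the hydrogens on C5 and C9 into eclipsed positions and would weaken the overlap across the ring. The forecaster expected that the group on C9 would add a further penalty in the boat. It thought that the electronic effect of this group would shift both barriers alike. The forecaster expected that the chair path would have the lower barrier. It guessed a definite size for the gap between the two as well.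

What follows is electronic energy at ωB97M-V/def2-TZVP on geometries from B3LYP-D3(BJ)/def2-SVP in the gas phase wherever nothing else is named, with each barrier counted from the reactant at its lowest located minimum. On the ordering of the two computed barriers, the blind forecast that the chair path would have the lower barrier holds: the barrier in electronic energy above the reactant at its lowest located minimum at ωB97M-V/def2-TZVP//B3LYP-D3(BJ)/def2-SVP in the gas phase on the chair path, 32.2 kcal/mol, is lower than that on the boat path, 37.4 kcal/mol. The blind forecast of 5.0 kcal/mol for the gap by which the chair path would lie below the other, both barriers taken in electronic energy above the reactant at its lowest located minimum at ωB97M-V/def2-TZVP//B3LYP-D3(BJ)/def2-SVP in the gas phase, came out 0.2 kcal/mol too small, which counts as a hit. In the calculation, the barrier in electronic energy above the reactant at its lowest located minimum at ωB97M-V/def2-TZVP//B3LYP-D3(BJ)/def2-SVP in the gas phase of the boat path lies 5.2 kcal/mol above that of the chair path. The chair path is favoured over the boat path, of the paths computed. For comparison, the barrier in electronic energy above the reactant at its lowest located minimum at B3LYP-D3(BJ)/def2-SVP in the gas phase on the boat path, 30.3 kcal/mol, is higher than that on the chair path, 26.1 kcal/mol.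

What of the overall energy of the step? Both paths finish at the same product. The reaction energy in electronic energy between the separate, relaxed molecules of the two sides at ωB97M-V/def2-TZVP//B3LYP-D3(BJ)/def2-SVP in the gas phase on the chair path, -20.3 kcal/mol, and that on the boat path, -20.3 kcal/mol, are about the same.

What do the two transition states look like? Bond orders are Wiberg bond orders in the IAO basis and charges are IAO charges, at B3LYP-D3(BJ)/def2-SVP. Set side by side, C9-C5 at the chair transition state, 2.35 Å, is shorter than that bond at the boat transition state, 2.45 Å, and O6-C4 at the boat transition state, 2.00 Å, is longer than that bond at the chair transition state, 1.95 Å.

How far has each bond come on each path? At the boat transition state, C9-C5 is less advanced than O6-C4, and at the chair transition state, C9-C5 is less advanced than O6-C4. Along the path as a whole, the transition state is central in both paths. On the reacting atoms, the two paths are about the same in the charge on C9, the charge on O6, the charge on C4 and the charge on C5, all at the transition state.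

Does the C9-C5 distance at the transition state go with the barrier in this pair?

In this pair the lower barrier in electronic energy above the reactant at its lowest located minimum at ωB97M-V/def2-TZVP//B3LYP-D3(BJ)/def2-SVP in the gas phase goes with the shorter C9-C5 distance at the transition state.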